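`CC(C)/[CH:1]=[S+:8]/[O-:7].C[C:9](C1CC1)=[CH2:3]>>CC(C)[C@@H:1]1[S:8][O:7][C@:9](C)(C2CC2)[CH2:3]1`

`CC(C)/[CH:1]=[S+:8]/[O-:7].CCO[C:9](C)=[CH2:3]>>CCO[C@@:9]1(C)[O:7][S:8][C@@H:1](C(C)C)[CH2:3]1`

As drawn, from left to right, either reaction is a 1,3-dipolar cycloaddition of a sulfine (a thiocarbonyl oxide) to an alkene.

Both reactions start from one sulfine. It carries an isopropyl group on C1, and C1 is double-bonded to S8; S8 bears a positive formal charge and is singly bonded to O7, which bears a negative one. The alkene partner in each case has a methylene end, C3, double-bonded to C9, and C9 carries a methyl group and one other group. In the cyclopropyl member and in the ethoxy member alike, two new bonds form, C1-C3 and O7-C9, and no bond breaks outright as drawn. C1-S8 drops to a single bond, and C3-C9 drops to a single bond. The one group that is changed stands on C9, an end of the new O7-C9 bond. The cyclopropyl member has a three-membered carbon ring joined to C9 through one ring carbon; the ethoxy member has an ethyl group joined to C9 through an oxygen atom. Each product is a neutral, saturated five-membered ring, with the atoms in the order C1, S8, O7, C9, C3. In it, C1 bears the isopropyl group, and C9 bears the methyl group and the changed group.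

The numbers compared are electronic energies in the gas phase; the two barriers have one kind of zero: the separated molecules; each structure is the one optimised at B3LYP-D3(BJ)/def2-SVP, whatever the level of its energy; a gap is called only where it is larger than 1.0 kcal/mol.

At M06-2X/def2-TZVP, the cyclopropyl member has a barrier of 15.9 kcal/mol and the ethoxy member one of 14.0 kcal/mol, a gap of 1.9 kcal/mol with the ethoxy member as the lower.

The cyclopropyl member comes to a barrier of 16.3 kcal/mol at ωB97M-V/def2-TZVP, the ethoxy member to one of 15.0 kcal/mol: the ethoxy member has the lower one, by 1.3 kcal/mol.

From M06-2X/def2-TZVP to ωB97M-V/def2-TZVP the cyclopropyl member's barrier moves by +0.4 kcal/mol and the ethoxy member's by +1.0 kcal/mol; the gap between the two, counted as the ethoxy member's barrier less the cyclopropyl member's, changes from -1.9 kcal/mol to -1.3 kcal/mol, by 0.6 kcal/mol.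

Among 481 counted pairs that 378 reactions of the class form, a gap moves by 0.2 kcal/mol in the median where a barrier moves by 0.3 kcal/mol (sizes alone), and by 0.4 kcal/mol or less in eight pairs of ten; of the 337 pairs whose gap is called at M06-2X/def2-TZVP, the order is kept at ωB97M-V/def2-TZVP by 320, turned round by none and too close to call for 17; this pair is among those counted.

For a further pair of this class, the gap at M06-2X/def2-TZVP carries over to ωB97M-V/def2-TZVP as it is, within 0.4 kcal/mol in eight cases of ten; the barriers themselves move somewhat further: 0.3 kcal/mol in the median against 0.2 kcal/mol, less than twice as far; none of these numbers says how accurate either level is.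

This pair's own move of the gap, 0.6 kcal/mol, lies beyond the 0.4 kcal/mol of eight in ten; and the order stands: the lower barrier is the ethoxy member's at M06-2X/def2-TZVP and at ωB97M-V/def2-TZVP.

How often such an estimate holds was counted on some computed cases of the class; for further cases it may hold less often.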